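Let us begin with what the forecaster could see, and what it could not. It saw the two structures, the bonds that change, the level and the medium. It saw no number of the calculation, and for the first part of this case you should keep your own eyes on the drawing alone.

Here is the reaction as drawn, with labels on the reacting atoms: `[H]/N=[CH:7]/[CH2:5]/[N:2]=[N:1]/C>>[H]/N=[CH:7]/[N:1](C)[N:2]=[CH2:5]`. What can you read off it? On the left, C5 is a methylene carbon with two neighbours: C7, the carbon of the imine group, and N2 of the azo unit. N2 is doubly bonded to N1, and N1 carries the methyl group. On the right, C7 is bonded to N1, N1 still carries its methyl group, and C5 is a methylene end doubly bonded to N2.

So what must change? C7-N1 forms and C5-C7 breaks. C5-N2 rises to a double bond and N2-N1 drops to a single bond. The imine group moves as a unit from C5 to N1, across N2. The atoms C7, C5, N2 and N1 take part, and the ring they form at the transition state has four members.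

What would someone make of that with no computer at hand? The forecaster reasoned that this was a shift of a carbon group across a nitrogen-nitrogen double bond. It argued that such a shift would have no low-energy concerted route. The forecaster thought that the four-membered ring would force poor overlap. It expected the pi system of the imine group on C7 to help somewhat. The forecaster concluded that this help should offset only part of the cost.

And the look of the transition state? The forecaster reasoned that the product should lie below the reactant. That alone would shift the transition state a little toward the reactant side. It argued that the four-membered geometry should still keep both partial bonds stretched and similar. It concluded that the transition state would be central. It expected the breaking C5-C7 to stretch a little beyond the forming C7-N1.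

Now turn to the calculation, and take the bond that has to break. The optimised structures give C5-C7 at 1.51 Å at the reactant end of the path and C5-C7 at 1.76 Å at the transition state. The forecast of 2.15 Å for C5-C7 was 0.39 Å too long.

What about the bond that has to form? Its destination is C7-N1 at 1.38 Å at the product end of the path, and the structure on the way there has C7-N1 at 1.56 Å at the transition state. The forecast of 2.05 Å for C7-N1 was 0.49 Å too long.

Next comes the energy, and with it the question of how high the climb is. The level is ωB97M-V/def2-TZVP//B3LYP-D3(BJ)/def2-SVP in the gas phase and the energies are given in electronic energy, unless something else is named; a barrier is counted from the minimum at the reactant end of the path. The step as a whole comes with a reaction energy in electronic energy between the minima at the two ends of the path at ωB97M-V/def2-TZVP//B3LYP-D3(BJ)/def2-SVP in the gas phase that comes to -4.4 kcal/mol. For the climb itself, the calculation gives a barrier of 56.3 kcal/mol in electronic energy above the minimum at the reactant end of the path at ωB97M-V/def2-TZVP//B3LYP-D3(BJ)/def2-SVP in the gas phase. The blind forecast of 43.0 kcal/mol for the barrier in electronic energy above the minimum at the reactant end of the path at ωB97M-V/def2-TZVP//B3LYP-D3(BJ)/def2-SVP in the gas phase was 13.3 kcal/mol too low.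

How far have the bonds come at the top of that climb? By bond order is meant the Wiberg bond order in the IAO basis, by charge the IAO charge, at B3LYP-D3(BJ)/def2-SVP. The two bonds that form and break show C7-N1 with a bond order of 0.76 at the transition state and C5-C7 with a bond order of 0.68. C7-N1 has covered 67% of the way to its product bond order, and C5-C7 has covered 32% of the way to its product bond order. Along the chain of C5, N2 and N1 you find C5-N2 with a bond order of 1.15 and N2-N1 with a bond order of 1.64. On average the two forming and breaking bonds stand at 49% of their change in bond order. Beside that average stands a synchronicity of 0.64 at the transition state.

Where does the charge sit? On N1 you find a charge of -0.14 e on N1 at the reactant end of the path and then a charge of 0.09 e on N1 at the transition state. C7 shows a charge of 0.05 e on C7 at the reactant end of the path and then a charge of 0.09 e on C7 at the transition state. C5 shows a charge of -0.16 e on C5 at the reactant end of the path and then a charge of -0.23 e on C5 at the transition state.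

What remains is the shape of the path. The path has a single stage. At the transition state, C5-C7 is less advanced than C7-N1. As for the position of the saddle along the path, the blind forecast that the transition state would be central holds: the transition state is central.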